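Groups first. In `CC[c:9]1[n:5][n:3](C)[c:7](=O)[o:4]1` an ethyl group sits on C9, a methyl group sits on N3, and C7 carries a carbonyl oxygen outside the ring. N5 bears no group. The molecule is a single five-membered ring with two neighbouring nitrogens and one ring oxygen. Going round it, C9 is joined to N5, N5 to N3, N3 to C7, C7 to O4, and O4 back to C9. Two ring bonds break: C9-O4 breaks and N3-C7 breaks in the same step, which opens the ring and splits the molecule into two fragments. C7 leaves with O4 and the carbonyl oxygen as `O=[C:7]=[O:4]`, and C7-O4 rises to a double bond. The other fragment is the open chain `CC[C:9]#[N+:5][N-:3]C`. What is new in it is the triple bond C9-N5, with a positive formal charge on N5 and a negative formal charge on N3.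

A card (a summary in numbers, counted over reactions of one class) of this reaction's class rests on 34 reactions that we have computed ourselves; each is, as drawn, a loss of carbon dioxide from a 1,3,4-oxadiazol-2(3H)-one to a nitrile imine; they all start from a 3-methyl-1,3,4-oxadiazol-2-one with a group at position 5, a 3-ethyl-1,3,4-oxadiazol-2-one with a carbon group at position 5, a 5-methyl or 5-phenyl-1,3,4-oxadiazol-2-one with a group on nitrogen 3, or a 5-methyl-3-phenyl-1,3,4-oxadiazol-2-one with a group in the meta position. The setting: electronic energy, ωB97M-V/def2-TZVP//B3LYP-D3(BJ)/def2-SVP, the gas phase; a barrier is measured from the minimum at the reactant end of the path. With 58.8 kcal/mol as their median, eight of ten of the card's barriers fall between 57.0 kcal/mol and 61.1 kcal/mol. With each member left out in turn, the median of the others misses its barrier by 1.6 kcal/mol on the mean and comes within two kcal/mol for 79% of them. For this reaction, left out of the count, the card says 58.8 kcal/mol. Computed, this reaction's barrier comes to 59.7 kcal/mol. Held against the range that eight in ten of the card's barriers fill, this barrier lies inside it. The estimate is 0.9 kcal/mol too low; this miss is smaller than the card's mean error, 1.6 kcal/mol. At the saddle point, in eight of ten of the card's reactions C9-O4 measures between 2.30 Å and 2.52 Å; the card's estimate is 2.47 Å, the calculated length 2.52 Å; in eight of ten of the card's reactions N3-C7 measures between 1.65 Å and 1.76 Å; the card's estimate is 1.67 Å, the calculated length 1.67 Å.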